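What barrier and what transition state belong to the step `[Cl:8][C:5][Cl:7].CC(C)(Cl)[C:4]#[CH:9]>>CC(C)(Cl)[C:4]1=[CH:9][C:5]1([Cl:8])[Cl:7]`?

The forecaster could see the two structures and the bonds that change, and it could see no number of the calculation. The step drawn here, read from left to right, is an addition of a singlet carbene to an alkyne (a cyclopropene forms). Partner A is `[Cl:8][C:5][Cl:7]`, which bears C5, Cl7 and Cl8, and partner B is `[CH:9]#[C:4]C(C)(C)Cl`, which bears C4 and C9. The drawing alone tells a good deal. C5 carries two chlorine atoms and no other substituent. C9 is the terminal carbon of the triple bond and bears one hydrogen. C4 is the internal carbon and is joined to a tertiary carbon with a chlorine and two methyl groups. C5-C9 and C5-C4 form, a three-membered ring closes, and the triple bond C9-C4 is drawn as a double bond in the product.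

The forecaster reasoned that C5 would act as the electrophile, with its empty orbital accepting electron density from the triple bond. It expected a tilted approach, with C5 closer to one alkyne carbon than to the other. The forecaster judged that C9 would be much easier to reach than C4. It also reasoned that attack at C9 would place the developing positive charge on C4, and that C4 would bear that charge better than a terminal carbon could. The forecaster expected the forming C5-C9 bond to be clearly shorter at the transition state than the forming C5-C4 bond.

For the height of the barrier, the forecaster assumed a small electronic barrier as its starting point. It reasoned that an alkyne would be somewhat less reactive than an alkene toward this carbene, and that the chloroalkyl group would raise the barrier a little further. The forecaster assumed an added entropic cost for bringing two molecules together. It concluded that the bonds would still be long and the alkyne only slightly distorted, so that the transition state should be early.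

Energies come next. Unless something else is named, an energy here is a free energy (harmonic, 1 atm) at ωB97M-V/def2-TZVP on geometries from B3LYP-D3(BJ)/def2-SVP in the gas phase and a barrier is counted from the separated molecules. The calculation gives a barrier of 14.7 kcal/mol above the separated molecules, in free energy (harmonic, 1 atm) at ωB97M-V/def2-TZVP//B3LYP-D3(BJ)/def2-SVP in the gas phase. The blind forecast of 13.0 kcal/mol for the barrier in free energy (harmonic, 1 atm) above the separated molecules at ωB97M-V/def2-TZVP//B3LYP-D3(BJ)/def2-SVP in the gas phase came out 1.7 kcal/mol too low, which counts as a hit. Across the whole step stands a -53.4 kcal/mol reaction energy between the separate, relaxed molecules of the two sides, in free energy (harmonic, 1 atm) at ωB97M-V/def2-TZVP//B3LYP-D3(BJ)/def2-SVP in the gas phase. Split by partner, the electronic distortion energy of partner B at B3LYP-D3(BJ)/def2-SVP in the gas phase, 3.3 kcal/mol, is larger than that of partner A, 0.3 kcal/mol. Set against these costs stands an electronic interaction energy of -5.4 kcal/mol between the two distorted partners at the transition state at B3LYP-D3(BJ)/def2-SVP in the gas phase.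

Now the geometry of the two forming bonds. The finished ring has a C5-C9 distance of 1.46 Å at the product end of the path and a C5-C4 distance of 1.46 Å. The optimised saddle point has a C5-C9 distance of 2.58 Å at the transition state. The forecast of 2.25 Å for C5-C9 came out 0.33 Å too short. The same structure has a C5-C4 distance of 2.16 Å. The forecast of 2.55 Å for C5-C4 came out 0.39 Å too long. Set side by side, C5-C9 at the transition state, 2.58 Å, is longer than C5-C4, 2.16 Å.

What remains is the look of the transition state. The bond orders are of Wiberg's kind, in the IAO basis and the charges are IAO charges, at B3LYP-D3(BJ)/def2-SVP. The bond order of C5-C9 at the transition state, 0.27, and that of C5-C4, 0.27, are about the same. The old bonds at the same point show a bond order of 2.57 for C9-C4 at the transition state, a bond order of 1.20 for Cl8-C5 and a bond order of 1.19 for C5-Cl7. C5-C9 stands at 24% of its change in bond order, and C5-C4 stands at 26% of its change in bond order. On average the two forming bonds stand at 25% of their change in bond order. C5-C4 and C5-C9 are about equally far along at the transition state, with a synchronicity of 0.96 at the transition state. The path has a single stage. The blind forecast that the transition state would be early holds: the transition state is early.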